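`COC(=O)[C:6]1=[C:1](C)[N:8](c2ccccc2)[C:10](=[O:3])[C:7]1=[O:2]`

Let us start with the ring on the board. It has five atoms: C6, C1, N8, C10 and C7. N8 carries the phenyl group, C1 carries a methyl group and C6 carries the ester group, while C10 and C7 are adjacent carbonyl carbons, with O3 on C10 and O2 on C7. We write the step as drawn: `COC(=O)[C:6]1=[C:1](C)[N:8](c2ccccc2)[C:10](=[O:3])[C:7]1=[O:2]>>COC(=O)[C:6](/[C:1](C)=[N:8]/c1ccccc1)=[C:7]=[O:2].[C-:10]#[O+:3]`. The step drawn here, read from left to right, is a loss of carbon monoxide from a pyrrole-2,3-dione to an imidoylketene. Two bonds break, N8-C10 and C10-C7, and C10 leaves with O3 as carbon monoxide. In the open product, N8-C1 rises to a double bond, C6-C1 drops to a single bond and C7-C6 rises to a double bond, while in the carbon monoxide C10-O3 rises to a triple bond.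

The saddle point and the minima on both sides are optimised at B3LYP-D3(BJ)/def2-SVP in the gas phase, and every other level we take up is a single point on those geometries. How high is the barrier for this step? How far does that number differ from level to level, and what does the reaction energy come to at each? Energies are given in electronic energy at B3LYP-D3(BJ)/def2-SVP in the gas phase, unless something else is named, and a barrier is counted from the reactant at its lowest located minimum. For the optimised structures themselves, the calculation gives a barrier of 43.1 kcal/mol in electronic energy above the reactant at its lowest located minimum at B3LYP-D3(BJ)/def2-SVP in the gas phase, with a 35.6 kcal/mol reaction energy in electronic energy between the separate, relaxed molecules of the two sides at B3LYP-D3(BJ)/def2-SVP in the gas phase.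

What about B3LYP/6-31G(d)? We write down a barrier of 41.1 kcal/mol in electronic energy above the reactant at its lowest located minimum at B3LYP/6-31G(d)//B3LYP-D3(BJ)/def2-SVP in the gas phase, beside a 29.4 kcal/mol reaction energy in electronic energy between the separate, relaxed molecules of the two sides at B3LYP/6-31G(d)//B3LYP-D3(BJ)/def2-SVP in the gas phase. In electronic energy in the gas phase, the change from B3LYP-D3(BJ)/def2-SVP to B3LYP/6-31G(d)//B3LYP-D3(BJ)/def2-SVP lowers the barrier, counted from the reactant at its lowest located minimum, by 2.0 kcal/mol.

We stay with that basis set and take B3LYP-D3(BJ)/6-31G(d). Our next line carries a barrier of 40.9 kcal/mol in electronic energy above the reactant at its lowest located minimum at B3LYP-D3(BJ)/6-31G(d)//B3LYP-D3(BJ)/def2-SVP in the gas phase, along with a 34.2 kcal/mol reaction energy in electronic energy between the separate, relaxed molecules of the two sides at B3LYP-D3(BJ)/6-31G(d)//B3LYP-D3(BJ)/def2-SVP in the gas phase. In electronic energy in the gas phase, the change from B3LYP-D3(BJ)/def2-SVP to B3LYP-D3(BJ)/6-31G(d)//B3LYP-D3(BJ)/def2-SVP lowers the barrier, counted from the reactant at its lowest located minimum, by 2.2 kcal/mol.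

And M06-2X/6-31G(d)? The board gets a barrier of 42.1 kcal/mol in electronic energy above the reactant at its lowest located minimum at M06-2X/6-31G(d)//B3LYP-D3(BJ)/def2-SVP in the gas phase, next to a 31.0 kcal/mol reaction energy in electronic energy between the separate, relaxed molecules of the two sides at M06-2X/6-31G(d)//B3LYP-D3(BJ)/def2-SVP in the gas phase. In electronic energy in the gas phase, the change from B3LYP-D3(BJ)/def2-SVP to M06-2X/6-31G(d)//B3LYP-D3(BJ)/def2-SVP moves the barrier, counted from the reactant at its lowest located minimum, by 0.9 kcal/mol, which counts as about the same.

Now we change the basis set and ask the same of M06-2X/6-311+G(d,p). For this step we note a barrier of 40.0 kcal/mol in electronic energy above the reactant at its lowest located minimum at M06-2X/6-311+G(d,p)//B3LYP-D3(BJ)/def2-SVP in the gas phase, and beside it a 25.7 kcal/mol reaction energy in electronic energy between the separate, relaxed molecules of the two sides at M06-2X/6-311+G(d,p)//B3LYP-D3(BJ)/def2-SVP in the gas phase. In electronic energy in the gas phase, the change from B3LYP-D3(BJ)/def2-SVP to M06-2X/6-311+G(d,p)//B3LYP-D3(BJ)/def2-SVP lowers the barrier, counted from the reactant at its lowest located minimum, by 3.1 kcal/mol.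

One name remains on our list, ωB97X-D/def2-SVP. Its line holds a barrier of 49.5 kcal/mol in electronic energy above the reactant at its lowest located minimum at ωB97X-D/def2-SVP//B3LYP-D3(BJ)/def2-SVP in the gas phase, together with a 37.8 kcal/mol reaction energy in electronic energy between the separate, relaxed molecules of the two sides at ωB97X-D/def2-SVP//B3LYP-D3(BJ)/def2-SVP in the gas phase. In electronic energy in the gas phase, the change from B3LYP-D3(BJ)/def2-SVP to ωB97X-D/def2-SVP//B3LYP-D3(BJ)/def2-SVP raises the barrier, counted from the reactant at its lowest located minimum, by 6.5 kcal/mol.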